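Exam question: when `O=[N+]([O-])c1cccc(C#[N+][O-])c1` adds across the triple bond of `CC#CBr`, which of the two possible ring closures has the lower barrier, and what distinguishes the two transition states?

Both paths start from the same two molecules and differ in which carbon of the triple bond goes to which end of the other partner. In `O=[N+]([O-])c1cccc([C:6]#[N+:8][O-:4])c1` the atoms C6, N8 and O4 stand in a row. C6 carries a benzene ring with a nitro group in the meta position, N8 carries a formal positive charge and O4 a formal negative charge. In `C[C:7]#[C:1]Br` C7 bears the methyl group and C1 bears the bromine.

The bromo-bearing carbon at oxygen path is drawn as `O=[N+]([O-])c1cccc([C:6]#[N+:8][O-:4])c1.C[C:7]#[C:1]Br>>C[c:7]1[c:6](-c2cccc([N+](=O)[O-])c2)[n:8][o:4][c:1]1Br`. Here C6-C7 and O4-C1 form. In the product the bromine stands on the ring carbon bonded to oxygen, and the methyl-bearing carbon is bonded to the carbon that holds the benzene ring.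

The bromo-bearing carbon at carbon path is drawn as `O=[N+]([O-])c1cccc([C:6]#[N+:8][O-:4])c1.C[C:7]#[C:1]Br>>C[c:7]1[o:4][n:8][c:6](-c2cccc([N+](=O)[O-])c2)[c:1]1Br`. Here C6-C1 and O4-C7 form. In this product the bromine stands on the ring carbon bonded to the carbon that holds the benzene ring, and the methyl-bearing carbon is bonded to oxygen.

Each path forms two bonds, and each product holds a ring of five atoms. C6-N8 and C7-C1 are drawn as triple bonds in the starting molecules, and both stand in the new ring of either product.

Several things are open. How far along is each transition state? Do the two new bonds of the bromo-bearing carbon at oxygen path keep pace with each other? How high is each barrier? What do the charges on C1 and C7 look like on each path?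

Bond orders are Wiberg bond orders in the IAO basis and charges are IAO charges, at B3LYP-D3(BJ)/def2-SVP. At each transition state the reacting atoms form a ring of five atoms. As for the place of these saddle points on their paths, the transition state is early in both paths. Now the two new bonds of one path. At the transition state of the bromo-bearing carbon at oxygen path, C6-C7 and O4-C1 are about equally far along.

The next question is the height of the barriers. The setting, unless another is named: electronic energy, ωB97M-V/def2-TZVP//B3LYP-D3(BJ)/def2-SVP, the gas phase, with a barrier measured from the separated molecules. Setting the two saddle points side by side, going from the bromo-bearing carbon at carbon path to the bromo-bearing carbon at oxygen path raises the barrier in electronic energy above the separated molecules at ωB97M-V/def2-TZVP//B3LYP-D3(BJ)/def2-SVP in the gas phase by 2.8 kcal/mol, from 15.1 kcal/mol to 17.9 kcal/mol. On the fork itself, the bromo-bearing carbon at carbon path is favoured over the bromo-bearing carbon at oxygen path, of the paths computed.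

What do the two saddle points share, and where do they part? The two paths are about the same in the mean share of their change in bond order that the two forming bonds have made, the charge on C6, the charge on O4 and the synchronicity, all at the transition state.

The charges on the two carbons of the former triple bond are the next thing to compare. The calculation places -0.24 e on C1 at the transition state of the bromo-bearing carbon at carbon path, beside 0.02 e on C7. In that structure C1 is the carbon bonding to C6, and C7 is the carbon bonding to O4. The rival saddle point has -0.07 e on C7 at the transition state of the bromo-bearing carbon at oxygen path, beside -0.17 e on C1. There the roles are swapped: C7 is bonding to C6, and C1 is bonding to O4.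

And the two ring products, `Cc1c(-c2cccc([N+](=O)[O-])c2)noc1Br` and `Cc1onc(-c2cccc([N+](=O)[O-])c2)c1Br`? The reaction energy in electronic energy between the separate, relaxed molecules of the two sides at ωB97M-V/def2-TZVP//B3LYP-D3(BJ)/def2-SVP in the gas phase on the bromo-bearing carbon at carbon path, -89.1 kcal/mol, is lower than that on the bromo-bearing carbon at oxygen path, -86.6 kcal/mol.

A second pair of barriers stands beside the first: the barrier in electronic energy above the separated molecules at B3LYP-D3(BJ)/def2-SVP in the gas phase on the bromo-bearing carbon at carbon path, 11.3 kcal/mol, is lower than that on the bromo-bearing carbon at oxygen path, 14.3 kcal/mol.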